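I read the drawings before anything else. The 3-nitrophenyl member is `CC/[N:1]=[C:4](\C)[O:5][C:6](=O)c1cccc([N+](=O)[O-])c1>>CC[N:1]([C:4](C)=[O:5])[C:6](=O)c1cccc([N+](=O)[O-])c1`. The acetoxymethyl member is `CC/[N:1]=[C:4](\C)[O:5][C:6](=O)COC(C)=O>>CC[N:1]([C:4](C)=[O:5])[C:6](=O)COC(C)=O`. N1 carries an ethyl group and is double-bonded to C4. C4 carries a methyl group and O5. O5 is bonded to C6, a carbonyl carbon. N1-C6 forms and O5-C6 breaks. C4-O5 rises to a double bond, and C4-N1 drops to a single bond. C6 gains one bond and loses one. The varied group sits right on that atom: a 3-nitrophenyl ring in one member, an acetoxymethyl group in the other. I commit to that reading.

The forecaster judged that the question would come down to how well each group would activate C6 and tolerate the loss of carbonyl planarity. The forecaster reasoned that the ring would lose its conjugation with the carbonyl as C6 went tetrahedral. It reasoned that the nitro group would recover part of that loss without erasing it. The forecaster thought the oxygen in the acetoxymethyl group would make C6 more electrophilic with no conjugation to give up. The forecaster concluded that the acetoxymethyl member would have the lower barrier. It guessed a size for the gap as well.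

Unless something else is named, barriers are counted from the reactant at its lowest located minimum and given in electronic energy, in the gas phase, at ωB97M-V/def2-TZVP//B3LYP-D3(BJ)/def2-SVP. On the order of the two members, the blind forecast that the acetoxymethyl member would have the lower barrier holds: the barrier in electronic energy above the reactant at its lowest located minimum at ωB97M-V/def2-TZVP//B3LYP-D3(BJ)/def2-SVP in the gas phase for the 3-nitrophenyl member, 20.3 kcal/mol, is higher than that for the acetoxymethyl member, 18.3 kcal/mol. The blind forecast of 2.0 kcal/mol for the gap by which the acetoxymethyl member would lie below the other, both barriers taken in electronic energy above the reactant at its lowest located minimum at ωB97M-V/def2-TZVP//B3LYP-D3(BJ)/def2-SVP in the gas phase, came out exactly right, which counts as a hit. Stated plainly, in the calculation, the barrier in electronic energy above the reactant at its lowest located minimum at ωB97M-V/def2-TZVP//B3LYP-D3(BJ)/def2-SVP in the gas phase of the 3-nitrophenyl member lies 2.0 kcal/mol above that of the acetoxymethyl member.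

Now I go to the transition states. Bond orders are Wiberg bond orders in the IAO basis, at B3LYP-D3(BJ)/def2-SVP. I ask about N1-C6, the bond that forms at the carbon bearing the varied group. Then I ask about O5-C6, the bond that breaks there. The two members are about the same in the N1-C6 distance, the O5-C6 distance, the share of its change in bond order that N1-C6 has made and the share of its change in bond order that O5-C6 has made, all at the transition state.

I take the members one at a time. I start with the 3-nitrophenyl member. At the transition state of the 3-nitrophenyl member, N1-C6 and O5-C6 are about equally far along. I turn to the acetoxymethyl member. At the transition state of the acetoxymethyl member, O5-C6 and N1-C6 are about equally far along. Next I place each saddle point on its path. The transition state is central in both members.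

Now I ask where each step ends. Both products have N1 bonded to C4 and to C6, and C4 carries O5 as a carbonyl oxygen. The reaction energy in electronic energy between the reactant and the product, each at its lowest located minimum at ωB97M-V/def2-TZVP//B3LYP-D3(BJ)/def2-SVP in the gas phase for the acetoxymethyl member, -18.0 kcal/mol, is lower than that for the 3-nitrophenyl member, -13.6 kcal/mol.

One check remains, with the method that built the geometries. The barrier in electronic energy above the reactant at its lowest located minimum at B3LYP-D3(BJ)/def2-SVP in the gas phase for the acetoxymethyl member, 15.9 kcal/mol, is lower than that for the 3-nitrophenyl member, 19.5 kcal/mol.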